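The bonds to make and break, by atom label, can be read straight off the drawing: `[CH2:8]=[O+:5][O-:6].COC(=O)O[CH:9]=[CH2:2]>>COC(=O)O[C@H:9]1[CH2:8][O:5][O:6][CH2:2]1`. As drawn, from left to right, this step is a 1,3-dipolar cycloaddition of a carbonyl oxide to an alkene. Two molecules stand on the left. One is the parent carbonyl oxide, a chain of three heavy atoms: C8 is a methylene carbon doubly bonded to O5, which carries the formal plus charge, and O5 is singly bonded to O6, which carries the formal minus charge. The other is vinyl methyl carbonate, with its alkene running from C9 to C2. C2 is a methylene end with two hydrogens, and C9 has one hydrogen and the methoxycarbonyloxy group, attached through oxygen. Two bonds form: C8-C9 joins the carbon of the dipole to the substituted alkene carbon, and O6-C2 joins the terminal oxygen to the methylene end. C8-O5 drops to a single bond, and C9-C2 drops to a single bond. One neutral molecule stands on the right, a saturated ring of five atoms with three carbons and two neighbouring oxygens, a cyclic peroxide. C9 is now a ring carbon between C8 and C2, bearing the methoxycarbonyloxy group, and it is drawn with a stereo mark but is not a stereocentre, since only the labels tell its two ring arms apart. Both levels are run on one set of geometries, from B3LYP-D3(BJ)/def2-SVP; electronic energies in the gas phase are used throughout; reaction energies are differences between the separate, relaxed molecules of the two sides. At B3LYP-D3(BJ)/def2-SVP this step's reaction energy is -66.5 kcal/mol; at B3LYP-D3(BJ)/def2-TZVP it is -60.5 kcal/mol, a shift of +6.0 kcal/mol. For this class (241 counted steps), shifts run from +6.5 kcal/mol to +8.1 kcal/mol in eight cases of ten, with a median of +7.1 kcal/mol; this step, one of those counted, lies under that span. Given a further step of the class, add 7.1 kcal/mol to the value at B3LYP-D3(BJ)/def2-SVP, and the result estimates its reaction energy at B3LYP-D3(BJ)/def2-TZVP, allowing 1.0 kcal/mol (how far the span above reaches from its median); that margin is on the change of level alone. Applied to this step, the rule turns -66.5 kcal/mol into -59.4 kcal/mol (plus 7.1 kcal/mol); the calculation at B3LYP-D3(BJ)/def2-TZVP has -60.5 kcal/mol; 1.1 kcal/mol apart, outside the margin. B3LYP-D3(BJ)/def2-TZVP puts this step's reaction energy too high: on the same geometries ωB97M-V/def2-TZVP gives -70.8 kcal/mol.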